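`CC/[N:3]=[CH:5]/[CH:6]=[N+:4]=[N-:1]`

Notes on one ring closure, for when I come back to this. Start with what sits where. N3 carries the ethyl group and is joined to C5 by the double bond of the imine. C5 carries one hydrogen and is linked to C6. C6 also carries one hydrogen, and it is the carbon of the diazo unit, with N4 next to it and N1 at the terminus. The formal charges as drawn are plus on N4 and minus on N1. The step as drawn: `CC/[N:3]=[CH:5]/[CH:6]=[N+:4]=[N-:1]>>CC[n:3]1[cH:5][cH:6][n:4][n:1]1`.

The step drawn here, read from left to right, is a ring closure of an alpha-diazoimine to a 1,2,3-triazole.

Now read the two sides against each other. The left side is an open chain with no ring. The drawn product holds a five-membered ring with three nitrogens and two carbons, and its formal charges are gone. N3 and N1 are unbonded on the left and bonded on the right, so N3-N1 forms. No bond breaks as drawn. C5 and C6 each keep their hydrogen, and the ethyl group stays on N3. The bonds of the ethyl group do not appear among those that change.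

One convention for what comes next: bond orders are Wiberg bond orders in the IAO basis. C5-C6, N3-C5 and N4-N1 stay bonded on both sides, and their orders change; as drawn, C6-N4 also goes from double to aromatic.

So what is open? Where on the path does the transition state lie? How high is the barrier? In how many stages do the bonds change? And how much energy separates the two ends of the path?

For the energies, what follows is electronic energy at B3LYP-D3(BJ)/def2-SVP in the gas phase wherever nothing else is named, with each barrier counted from the minimum at the reactant end of the path. The atoms to watch are N3 and N1, the two ends of the chain: at 1% of the stretch of the path in which the bonds change the electronic energy at B3LYP-D3(BJ)/def2-SVP in the gas phase is 5.8 kcal/mol above the minimum at the reactant end of the path, with N3-N1 at 2.64 Å (bond order 0.14).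

Next to look at is the top of the climb. The transition state lies at 32% of the stretch of the path in which the bonds change. At the saddle point, watch N3 and N1 again: at 32% of the stretch of the path in which the bonds change the electronic energy at B3LYP-D3(BJ)/def2-SVP in the gas phase is 7.7 kcal/mol above the minimum at the reactant end of the path, with N3-N1 at 2.27 Å (bond order 0.32). Judged by how far the bond changes have come, the transition state is early.

How high is that saddle point? The climb to it is a barrier in electronic energy above the minimum at the reactant end of the path at B3LYP-D3(BJ)/def2-SVP in the gas phase that comes to 7.7 kcal/mol. Beside it stands a barrier in electronic energy above the minimum at the reactant end of the path at ωB97M-V/def2-TZVP//B3LYP-D3(BJ)/def2-SVP in the gas phase that comes to 9.6 kcal/mol.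

Now the stages: how do the changes run along the path? Along the path the bonds change in one stage. The new bond has its own marker: N3-N1 is half changed at 62% of the stretch of the path in which the bonds change.

Then the stretch nears its close, and the ring atoms are what to look at: at 99% of the stretch of the path in which the bonds change the electronic energy at B3LYP-D3(BJ)/def2-SVP in the gas phase is 16.1 kcal/mol below the minimum at the reactant end of the path, with N3-N1 at 1.42 Å (bond order 1.18). The point at 99% of that stretch is not the path's end: its energy stands 6.6 kcal/mol above the minimum at the product end of the path. The calculation gives a reaction energy in electronic energy between the minima at the two ends of the path at B3LYP-D3(BJ)/def2-SVP in the gas phase that comes to -22.7 kcal/mol.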